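`C[C:4](=[O:3])/[CH:6]=[CH:1]\[O:5][C:8](=O)c1cc(F)cc(F)c1`

What stands around the reacting atoms as drawn? C4 carries a methyl group and the ketone oxygen O3, and it is joined to C6. C1 carries one hydrogen and the oxygen O5. O5 bears the acyl carbon C8, and C8 carries a carbonyl oxygen and a phenyl ring with two fluorine atoms. The step in question is `C[C:4](=[O:3])/[CH:6]=[CH:1]\[O:5][C:8](=O)c1cc(F)cc(F)c1>>C/[C:4]([O:3][C:8](=O)c1cc(F)cc(F)c1)=[CH:6]/[CH:1]=[O:5]`. The step drawn here, read from left to right, is a 1,5-shift of an acyl group between the two oxygens of an enol ester of a 1,3-dicarbonyl compound.

What has to change? O3-C8 forms and O5-C8 breaks. C1-O5 rises to a double bond, and so does C4-C6. O3-C4 drops to a single bond, and so does C6-C1.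

How hard should that be? The forecaster pictured a single cyclic shift of the acyl group from O5 to O3. It reasoned that the two fluorine atoms should make C8 more electrophilic. It reasoned that the methyl group on C4 should make O3 somewhat more nucleophilic. The forecaster judged the barrier from what uncatalysed shifts between oxygens should require.

And the balance of the two sides? The forecaster reasoned that an extra alkyl substituent stabilises a ketone relative to an aldehyde. It argued that the product should gain a more substituted alkene. It concluded that the lost ketone should outweigh that gain. It expected the product to lie above the reactant.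

What, then, is the height of the saddle point? Energies are given in electronic energy at ωB97M-V/def2-TZVP//B3LYP-D3(BJ)/def2-SVP in the gas phase, unless something else is named, and a barrier is counted from the reactant at its lowest located minimum. The step meets a barrier in electronic energy above the reactant at its lowest located minimum at ωB97M-V/def2-TZVP//B3LYP-D3(BJ)/def2-SVP in the gas phase that comes to 19.4 kcal/mol. The blind forecast of 27.0 kcal/mol for the barrier in electronic energy above the reactant at its lowest located minimum at ωB97M-V/def2-TZVP//B3LYP-D3(BJ)/def2-SVP in the gas phase lies 7.6 kcal/mol over the calculated value.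

From where is that counted? The minimum at the reactant end of the path offers a second zero. From that point the calculation reports a barrier in electronic energy above the minimum at the reactant end of the path at ωB97M-V/def2-TZVP//B3LYP-D3(BJ)/def2-SVP in the gas phase that comes to 16.2 kcal/mol.

Does the height depend on the level of theory? With the saddle point and the minima on both sides kept as optimised at B3LYP-D3(BJ)/def2-SVP, the barrier in electronic energy above the reactant at its lowest located minimum in the gas phase comes to 18.7 kcal/mol at B3LYP-D3(BJ)/def2-SVP, 18.3 kcal/mol at B3LYP-D3(BJ)/6-31G(d), 18.5 kcal/mol at PBE0-D3(BJ)/def2-TZVP and 19.4 kcal/mol at ωB97M-V/def2-TZVP. How far do the other levels move it? Set against B3LYP-D3(BJ)/def2-SVP, B3LYP-D3(BJ)/6-31G(d)//B3LYP-D3(BJ)/def2-SVP moves the barrier, counted from the reactant at its lowest located minimum, by 0.4 kcal/mol, which counts as about the same, both in electronic energy in the gas phase. Set against B3LYP-D3(BJ)/def2-SVP, PBE0-D3(BJ)/def2-TZVP//B3LYP-D3(BJ)/def2-SVP moves the barrier, counted from the reactant at its lowest located minimum, by 0.2 kcal/mol, which counts as about the same, both in electronic energy in the gas phase.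

Where does the step lead? The path ends with a reaction energy in electronic energy between the minima at the two ends of the path at ωB97M-V/def2-TZVP//B3LYP-D3(BJ)/def2-SVP in the gas phase that comes to 0.4 kcal/mol. The geometry's own level returns a reaction energy in electronic energy between the minima at the two ends of the path at B3LYP-D3(BJ)/def2-SVP in the gas phase that comes to -0.3 kcal/mol. The separate molecules show a reaction energy in electronic energy between the separate, relaxed molecules of the two sides at ωB97M-V/def2-TZVP//B3LYP-D3(BJ)/def2-SVP in the gas phase that comes to 3.3 kcal/mol. The blind forecast of 2.0 kcal/mol for the reaction energy in electronic energy between the separate, relaxed molecules of the two sides at ωB97M-V/def2-TZVP//B3LYP-D3(BJ)/def2-SVP in the gas phase lies 1.3 kcal/mol under the calculated value and counts as a hit.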